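Let us begin with the bonds in `CC(C)(C)[C@H:5]1[C:2](C)=[CH:9][C:1]1=O>>CC(C)(C)/[CH:5]=[C:2](/C)[CH:9]=[C:1]=O`. One bond has to break, C1-C5, and you will find no new connection between atoms that stood apart. Now compare the two sides of the drawing. C1-C9 rises to a double bond. C2-C5 rises to a double bond. C9-C2 drops to a single bond.

What sits on these atoms? The reactant holds a four-membered ring. Walk round it and you meet C1, the carbonyl carbon, then C9, which carries a hydrogen, then C2, which carries a methyl group, then C5, which carries a hydrogen and a tert-butyl group. On the right-hand side the ring is gone, and you have an open chain with the tert-butyl group at one end and the oxygen at the other.

The step drawn here, read from left to right, is an electrocyclic ring opening of a cyclobutenone to a vinylketene.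

Your questions are now clear. How far does C1-C5 stretch on the way to the transition state? How far have the neighbouring bonds moved by then? What happens to the charge at the two ends of the breaking bond? And how high is the climb?

Take the length. The optimised structures have a C1-C5 distance of 1.57 Å at the reactant end of the path and a C1-C5 distance of 2.17 Å at the transition state.

To talk about bonding you need a scale: bond orders are Wiberg bond orders in the IAO basis and charges are IAO charges, at B3LYP-D3(BJ)/def2-SVP. The breaking bond stands at a C1-C5 bond order of 0.38 at the transition state, and C1-C5 has covered 62% of the way to its product bond order. And the neighbours? Around the ring you read a C1-C9 bond order of 1.38, a C2-C5 bond order of 1.35 and a C9-C2 bond order of 1.34.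

Now look at the two ends of the breaking bond. For the carbonyl carbon the calculation has a charge of 0.37 e on C1 at the reactant end of the path, then a charge of 0.39 e on C1 at the transition state. The carbon with the tert-butyl group carries a charge of -0.16 e on C5 at the reactant end of the path, then a charge of -0.23 e on C5 at the transition state.

Where between reactant and product does this structure lie? The transition state is late, and the path runs in one stage.

Now for the energies. The level is ωB97M-V/def2-TZVP//B3LYP-D3(BJ)/def2-SVP in the gas phase, the energies are given in electronic energy and a barrier is counted from the minimum at the reactant end of the path, unless something else is named. How high is the climb? The calculation gives a 34.3 kcal/mol barrier in electronic energy above the minimum at the reactant end of the path at ωB97M-V/def2-TZVP//B3LYP-D3(BJ)/def2-SVP in the gas phase. And where does the step end? The open chain on the right comes with a reaction energy of 7.4 kcal/mol in electronic energy between the minima at the two ends of the path at ωB97M-V/def2-TZVP//B3LYP-D3(BJ)/def2-SVP in the gas phase.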